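`O=[C:7]=[CH:8]Cl.FC(F)(F)[CH:2]=[O:6]>>O=[C:7]1[C@H:8](Cl)[C@H:2](C(F)(F)F)[O:6]1`

`O=[C:7]=[CH:8]Cl.CC(C)[CH:2]=[O:6]>>CC(C)[C@H:2]1[C@@H:8](Cl)[C:7](=O)[O:6]1`

One class holds both reactions shown: taken from left to right as drawn, either one is a [2+2] cycloaddition of a ketene with a carbonyl compound to a beta-lactone.

The trifluoromethyl member and the isopropyl member have one and the same ketene on the left-hand side, in which C7 carries a terminal oxygen and is doubly bonded to C8, and C8 bears chlorine. Beside the ketene stands, in each member, an aldehyde, with C2 doubly bonded to O6. The right-hand side of each member is a single molecule, a beta-lactone with a four-membered ring. That ring holds C7, C8, C2 and O6 in this order, with chlorine on C8. The right-hand side has two bonds that the left-hand side lacks: C8-C2 forms, and C7-O6 forms. No bond breaks as drawn, while C8-C7 drops to a single bond and C2-O6 drops to a single bond. The one group changed from member to member is the group on C2: a trifluoromethyl group in the trifluoromethyl member, an isopropyl group in the isopropyl member. On the left-hand side this group sits on the aldehyde carbon C2, and on the right-hand side on the ring carbon C2. On both sides it stands directly on an atom whose bonds change.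

The structures of reactants and products were optimised once, at B3LYP-D3(BJ)/def2-SVP, and their harmonic frequencies come from that level too; reaction energies are ranked with their signs, the more negative being the lower, and not ranked at 1.0 kcal/mol or less apart; the reaction energies compared come from the single level B3LYP-D3(BJ)/def2-SVP, for the gas phase; right-hand side less left-hand side, taken between the separate, relaxed molecules of the two sides: that is either member's reaction energy; a molecule's zero-point-corrected energy takes in, beside the electronic energy, the energy that its harmonic vibrations keep at absolute zero. In electronic energy the trifluoromethyl member shows a reaction energy of -40.6 kcal/mol, the isopropyl member one of -38.4 kcal/mol, so that the trifluoromethyl member lies 2.2 kcal/mol lower. In the zero-point-corrected energy the reaction energy of the trifluoromethyl member is -36.0 kcal/mol and that of the isopropyl member -33.5 kcal/mol; the difference comes to 2.5 kcal/mol, and the lower value belongs to the trifluoromethyl member. On paper, the isopropyl member's reaction forwards and the trifluoromethyl member's backwards add up to an exchange, whose energy is the isopropyl member's reaction energy less the trifluoromethyl member's. As the kind of energy changes, the trifluoromethyl member's reaction energy shifts by +4.6 kcal/mol, the isopropyl member's by +4.9 kcal/mol; with its sign, the difference is +2.2 kcal/mol before and +2.5 kcal/mol after the change, 0.3 kcal/mol apart. The count for this class covers 461 pairs built from 357 reactions: a reaction energy shifts by 4.8 kcal/mol in the median, a difference by 0.2 kcal/mol (sizes only); eight in ten differences change by 0.4 kcal/mol at most; 393 pairs can be ranked in electronic energy, and in the zero-point-corrected energy the ranking is unchanged in 388, reversed in none and lost, as too close, in 5; this pair is one of the pairs counted for the class. In the case of one more pair from this class, the difference in electronic energy is kept as the estimate in the zero-point-corrected energy, with 0.4 kcal/mol either way covering eight cases out of ten; of the 393 ranked pairs the ranking survives in 388; for a single reaction energy the median shift is 4.8 kcal/mol: at least twice a difference's 0.2 kcal/mol; agreement between the two settings is counted; the accuracy of the harmonic treatment is a separate matter. Carried over unchanged, this pair's difference would be off by 0.3 kcal/mol, within the 0.4 kcal/mol allowed; in electronic energy as in the zero-point-corrected energy, the lower reaction energy belongs to the trifluoromethyl member.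

How often such an estimate holds was counted on some computed cases of the class; for further cases it may hold less often.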